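What would someone make of `C#[C:7][C:8](N)(N)[CH:6]=[C:4]=[NH:2]` beside `[H]/[N:2]=[C:4](\[C:7]#C)[CH:6]=[C:8](N)N` with nothing but the drawings to go on? The forecaster pictured a bridged arrangement in which the migrating ethynyl carbon would be partly bonded to both termini at once. The drawings themselves say this much: the ethynyl carbon C7 is bonded to C8 in the reactant and to C4 in the product. C8-C7 breaks and C4-C7 forms. C8, C6, C4 and C7 make up a ring of four atoms at the saddle point. C8 carries two amino groups on both sides of the step.

What did the forecaster need in order to name a barrier? The forecaster reasoned that the two amino groups would support positive character at C8 as its bond to the ethynyl carbon gave way. It thought that the receiving carbon of the cumulated unit would take up the incoming carbon readily, and that the step would therefore have a polar character. The forecaster judged the conjugated product to be the more stable arrangement, so it expected a strong release of energy. The forecaster concluded that the barrier should come out below that of an unassisted shift of this kind. The forecaster inferred that the transition state would be early, that the breaking bond would be stretched only somewhat, and that the new bond would still be long.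

The first thing to know is where the atoms stand at the saddle point. There the calculation gives lengths of 2.28 Å for C8-C7 and 2.13 Å for C4-C7 at the transition state. A distance alone does not say what remains of a bond, and a definition is needed: by bond order is meant the Wiberg bond order in the IAO basis, by charge the IAO charge, at B3LYP-D3(BJ)/def2-SVP on the data set's geometries. With that in hand the calculation gives a bond order of 0.23 for C8-C7 at the transition state and a bond order of 0.33 for C4-C7. How far has each come? On the breaking bond, C8-C7 has made 77% of its change in bond order; on the forming one, C4-C7 has made 30% of its change in bond order. On the pair: on average the two forming and breaking bonds stand at 54% of their change in bond order.

Is there any separation of charge in the four-atom ring? The calculation gives a charge of 0.38 e on C8, a charge of -0.35 e on C7 and a charge of 0.26 e on C4.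

Now the energies, and ahead of them their convention: barriers are counted from the reactant as the data set optimised it on its own; unless something else is named they are given in electronic energy, in the gas phase, at B3LYP-D3/TZVP. The saddle point and the energies, at B3LYP-D3/TZVP, come from the RGD1 data set, which assigned the saddle point to this reaction with a trained classifier and reports no path followed from it at a DFT level; ours, on the data set's geometries, are the bond orders and charges, at B3LYP-D3(BJ)/def2-SVP. The data set lists this step in the opposite direction: the side told here as the reactant is the one that it lists as the product, and the barrier told here is counted from the data set's own energies of the saddle point and of that side. How high is the climb? The calculation gives a 42.4 kcal/mol barrier in electronic energy at B3LYP-D3/TZVP in the gas phase (above the reactant as the data set optimised it on its own). What separates the two sides? For that the calculation gives a -33.3 kcal/mol reaction energy in electronic energy at B3LYP-D3/TZVP in the gas phase (between the molecules of the two sides, each as the data set optimised it on its own). For the way back it gives a reverse barrier of 75.7 kcal/mol in electronic energy at B3LYP-D3/TZVP in the gas phase (above the product as the data set optimised it on its own).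

What remains is to go through the items one by one. On the barrier: the blind forecast of 22.0 kcal/mol for the barrier in electronic energy at B3LYP-D3/TZVP in the gas phase (above the reactant as the data set optimised it on its own) was 20.4 kcal/mol too low. On the breaking bond: the blind forecast of 2.00 Å for C8-C7 at the transition state was 0.28 Å too short. On the forming bond: the forecast of 2.20 Å for C4-C7 was 0.07 Å too long, which counts as a hit. On the position of the saddle point: the blind forecast that the transition state would be early does not hold: this is a central transition state.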